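How far along its path does the saddle point of this step lie, how does that go with the reaction energy, and where does the step stand among its like?

In the drawn reaction, `CO[C:2]1=[CH:7][C@:9](C)([C:4](C)=O)[CH:8]=[CH:1]1>>CO[C:2]1=[CH:1][C@@H:8]([C:4](C)=O)[C:9](C)=[CH:7]1`, C9 bears a methyl group and an acetyl group whose carbonyl carbon is C4, and C8, its ring neighbour, bears one hydrogen atom. As drawn, from left to right, this step is a [1,5]-sigmatropic shift of an acyl group around a cyclopentadiene ring.

The reactant, `CO[C:2]1=[CH:7][C@:9](C)([C:4](C)=O)[CH:8]=[CH:1]1`, is a five-membered carbon ring with the ring atoms C2, C7, C9, C8 and C1 in that order. It holds two ring double bonds, C2-C7 and C8-C1, joined through C2 and C1, and C9 is the one ring atom with no double bond. C2 carries a methoxy group and no hydrogen atom, while C1 and C7 flank C2 and carry one hydrogen atom each. C7 and C8 are the two ring neighbours of C9. C9 has four different groups on it, the methyl group, the acetyl group and the two branches of the ring, and it is a stereocentre as drawn.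

The product, `CO[C:2]1=[CH:1][C@@H:8]([C:4](C)=O)[C:9](C)=[CH:7]1`, has the same ring, the same methoxy group on C2 and the same methyl group on C9. The acetyl group now stands on C8, which keeps its hydrogen atom, and C8 is the stereocentre as drawn. C9 no longer bears the acetyl group, and the methyl group is its one substituent outside the ring.

One bond forms and one bond breaks between the drawn structures. C4-C8 forms. C4-C9 breaks. C4 keeps its methyl group and its carbonyl oxygen through the step, and it is bonded to a ring carbon on both sides. The two ring atoms that exchange the acetyl group, C9 and C8, are directly bonded in both structures. Around the ring, C9-C7 rises to a double bond, C1-C2 rises to a double bond, C8-C1 drops to a single bond, and C2-C7 drops to a single bond. C2, with its methoxy group, stands in a double bond on both sides, with C7 in the reactant and with C1 in the product.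

At B3LYP-D3(BJ)/def2-SVP in the gas phase: electronic energies, counted from the minimum at the reactant end of the path; a bond's progress is the share made of its change in Wiberg bond order between the path's two ends. 18.0 kcal/mol is the barrier, -6.4 kcal/mol the reaction energy. At the saddle point C4-C8 measures 1.94 Å (bond order 0.40) and C4-C9 measures 1.92 Å (bond order 0.43). 48%: so far, on the mean, the two forming and breaking bonds have come at the saddle point; over 97 steps of the class, computed alike, the median is 50%, and the middle eight tenths run from 48% to 52%: this step lies at the lower edge of that span, within a point of its end. Of these steps the half with a reaction energy of -1.7 kcal/mol or under has its saddle points at a median of 49%, the other half at 50%: within a point of each other: in this class the two halves do not part; this step is of the half with the lower reaction energies. Three classes computed alike, in the order of their median reaction energies, each with that median and with the median of how far the bonds have come at its saddle points: a 1,3-dipolar cycloaddition of a nitrile oxide to an alkene, 1,474 steps: -34.6 kcal/mol, 26%; a selenoxide syn elimination, 35 steps: -6.7 kcal/mol, 46%; this step's class, 97 steps: -1.7 kcal/mol, 50%. In this step's class the bonds have come within 2 points of the class's median in eight of ten or more of the steps: so much to allow for on a next step of the class. At the more reliable ωB97M-V/def2-TZVP the median reaction energy for the 1,3-dipolar cycloaddition of a nitrile oxide to an alkene would be about -45 kcal/mol in place of -34.6 kcal/mol.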